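`CS(=O)(=O)[N:7]=[N+:2]=[N-:4].CC(=O)[C:8](C)=[CH2:5]`

Five atoms make up the ring in which the bonds change: N7, N2 and N4 of one molecule, C5 and C8 of the other. The step as drawn: `CS(=O)(=O)[N:7]=[N+:2]=[N-:4].CC(=O)[C:8](C)=[CH2:5]>>CC(=O)[C@@:8]1(C)[N:4]=[N:2][N:7](S(C)(=O)=O)[CH2:5]1`.

The step drawn here, read from left to right, is a 1,3-dipolar cycloaddition of an azide to an alkene.

In the azide, N7 carries the methanesulfonyl group, N2 is the middle nitrogen with the formal plus charge, and N4 is the terminal nitrogen with the formal minus charge. In the alkene, C5 is the methylene end, and C8 carries a methyl group and an acetyl group. Two bonds form, N7-C5 and N4-C8. C5-C8 drops to a single bond, and so does N7-N2. N2-N4 is drawn double on both sides of the arrow. Going round the drawn ring: C8 is bonded to N4, N4 to N2, N2 to N7, N7 to C5, and C5 back to C8. The methanesulfonyl group stays on N7, and the methyl and acetyl groups stay on C8.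

The open points are plain: where the transition state lies, how high the climb to it is, and how far the bond changes have come there. For what comes next, two conventions. Unless something else is named, an energy here is an electronic energy at B3LYP-D3(BJ)/def2-SVP in the gas phase and a barrier is counted from the complex of the two partners. By bond order is meant the Wiberg bond order in the IAO basis. The path runs in one stage.

Where does the transition state lie? The transition state comes at 41% of the stretch of the path in which the bonds change. Look at N7-C5 and N4-C8 at that point. 41% into the stretch of the path in which the bonds change, the electronic energy at B3LYP-D3(BJ)/def2-SVP in the gas phase stands at 15.8 kcal/mol above the complex of the two partners; N7-C5 is 2.05 Å long (bond order 0.39), N4-C8 is 2.28 Å long (0.28).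

How high is the climb? The path's own figure is a 15.8 kcal/mol barrier in electronic energy above the complex of the two partners at B3LYP-D3(BJ)/def2-SVP in the gas phase, and right beside it stands an 18.7 kcal/mol barrier in electronic energy above the complex of the two partners at ωB97M-V/def2-TZVP//B3LYP-D3(BJ)/def2-SVP in the gas phase.

How far have the bond changes come at the transition state? Judged by how far the bond changes have come at the transition state, 35% on average (under 40% early, over 60% late), the transition state is early; the per cent of the stretch says where it lies on the way, which is another measure. The shape at that saddle point is s-cis: the non-reacting carbonyl group on C8 has its oxygen on the same side of its bond to C8 as the double bond C5-C8.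

Now N7-C5 and N4-C8 once more. 97% into the stretch of the path in which the bonds change, the electronic energy at B3LYP-D3(BJ)/def2-SVP in the gas phase stands at 12.8 kcal/mol below the complex of the two partners; N7-C5 is 1.52 Å long (bond order 0.92), N4-C8 is 1.66 Å long (0.85). From the point at 97% of that stretch the energy has 6.4 kcal/mol yet to fall to the minimum at the product end of the path. The step has a -19.2 kcal/mol reaction energy in electronic energy between the minima at the two ends of the path at B3LYP-D3(BJ)/def2-SVP in the gas phase.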